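Could you walk me through `CO[C:7](=O)[C@:6]1(C)[CH:5]=[CH:2][C:3](c2ccco2)=[CH:1]1>>CO[C:7](=O)[C@H:5]1[C:6](C)=[CH:1][C:3](c2ccco2)=[CH:2]1` and tell me how high its barrier is?

Start with the groups on the reactant as drawn. C6 carries a methyl group and the ester group, and C7 is the carbonyl carbon of that ester. Beside C6 stands C5, which carries one hydrogen, and on its other side stands C1, also with one hydrogen. C3 carries the furyl group, and C2 lies between C3 and C5. The ring has five carbon atoms and two double bonds. In the reactant C5 is double-bonded to C2, and C3 is double-bonded to C1.

Now compare the product as drawn. C7 sits on C5, which keeps its hydrogen, and C6 keeps its methyl group but has lost the ester group. So C7-C5 forms and C7-C6 breaks. Around the ring, C6-C1 rises to a double bond and C2-C3 rises to a double bond, while C5-C2 and C3-C1 each drop to a single bond.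

The step drawn here, read from left to right, is a [1,5]-sigmatropic shift of an acyl group around a cyclopentadiene ring.

Now picture what one would expect from these structures alone. The forecaster pictured C7 bridging C5 and C6 at the transition state. C7 would be partly bonded to both carbons there. The ester carbonyl should accept electron density from the ring at that point. That help would ease the barrier compared with a plain alkyl group. The forecaster assumed a concerted shift, so one transition state should join the two ends with no intermediate. The forecaster reasoned that C7 would have to lift off C6 before leaning toward C5, so C7-C6 should start to change first. The forecaster judged that the transition state would be central in geometry.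

Now for the calculation. Energies are given in electronic energy at B3LYP-D3(BJ)/def2-SVP in the gas phase, unless something else is named, and a barrier is counted from the minimum at the reactant end of the path. The bond orders are of Wiberg's kind, in the IAO basis.

How many stages does the path have? The blind forecast that the path would run in one stage holds: the path has a single stage.

Look at C7 and its bonds to C5 and C6. 50% into the stretch of the path in which the bonds change, the electronic energy at B3LYP-D3(BJ)/def2-SVP in the gas phase stands at 28.1 kcal/mol above the minimum at the reactant end of the path; C7-C5 is 1.92 Å long (bond order 0.39), C7-C6 is 1.90 Å long (0.44).

Where does the transition state lie? The transition state comes at 52% of the stretch of the path in which the bonds change. The blind forecast that the transition state would be central holds: judged by how far the bond changes have come at the transition state, 49% on average (under 40% early, over 60% late), the transition state is central; the per cent of the stretch says where it lies on the way, which is another measure.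

Do the two bonds to C7 change together or one after the other? The blind forecast that C7-C6 would change before C7-C5 along the path stays open: the calculation does not settle it.

How high is the climb? The calculation gives a barrier of 30.8 kcal/mol in electronic energy above the minimum at the reactant end of the path at ωB97M-V/def2-TZVP//B3LYP-D3(BJ)/def2-SVP in the gas phase. Beside it stands a barrier of 28.2 kcal/mol in electronic energy above the minimum at the reactant end of the path at B3LYP-D3(BJ)/def2-SVP in the gas phase. The blind forecast of 26.0 kcal/mol for the barrier in electronic energy above the minimum at the reactant end of the path at B3LYP-D3(BJ)/def2-SVP in the gas phase was 2.2 kcal/mol too low.

Next, look once more at C7 with C5 and C6 on the far side of the barrier. 99% into the stretch of the path in which the bonds change, the electronic energy at B3LYP-D3(BJ)/def2-SVP in the gas phase stands at 5.1 kcal/mol above the minimum at the reactant end of the path; C7-C5 is 1.56 Å long (bond order 0.88), C7-C6 is 2.27 Å long (0.05). The point at 99% of that stretch is not the path's end: its energy stands 9.2 kcal/mol above the minimum at the product end of the path. The calculation finds a -4.1 kcal/mol reaction energy in electronic energy between the minima at the two ends of the path at B3LYP-D3(BJ)/def2-SVP in the gas phase.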